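In `C1CC1[NH2+:3][BH3-:9].C[N:4]=[CH2:2]>>C1CC1[NH:3][BH2:9].C[NH:4][CH3:2]`, a cyclopropyl ring sits on N3, which also carries H3 and is bonded to B9. Boron B9 bears H9 and two further hydrogens, and as drawn N3 has a formal positive charge and B9 a formal negative one. The imine `[CH2:2]=[N:4]C` carries a methyl group on N4, and N4 is joined by a double bond to the methylene end C2. Comparing the two sides, the bonds H3-N3 and B9-H9 break, the bonds H3-N4 and H9-C2 form, and C2-N4 drops to a single bond.

The step drawn here, read from left to right, is a transfer of two hydrogens from an amine borane to an imine.

From the structures alone, one would expect the hydrogen on boron to travel as a hydride to the electrophilic carbon C2. The hydrogen on N3 should travel as a proton to the basic N4. The forecaster reasoned that this polarity should suit the transfer. It reasoned that the two hydrogens would need to move in a fairly synchronous way, and that the B9-H9 bond would not be especially weak. The forecaster expected the cyclopropyl group to do little to the barrier, since it would sit away from the transfer. The methyl group on N4 should make that nitrogen a slightly better proton acceptor and should slightly hinder hydride delivery to C2, and these two effects should roughly cancel. For the overall energy, the forecaster reasoned that losing two hydrogens from the amine borane would cost energy. It expected the hydrogenation of the carbon-nitrogen double bond to pay back clearly more than that cost, and that the cyclopropyl group would help the product side marginally. The forecaster concluded that the step should be exothermic.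

Turning to what the calculation gives, what follows is electronic energy at ωB97M-V/def2-TZVP on geometries from B3LYP-D3(BJ)/def2-SVP in the gas phase, with each barrier counted from the separated molecules, wherever nothing else is named. The calculation gives a barrier of 12.5 kcal/mol at ωB97M-V/def2-TZVP//B3LYP-D3(BJ)/def2-SVP in the gas phase, in electronic energy, above the separated molecules. The blind forecast of 22.0 kcal/mol for the barrier in electronic energy above the separated molecules at ωB97M-V/def2-TZVP//B3LYP-D3(BJ)/def2-SVP in the gas phase was 9.5 kcal/mol too high.

Zero-point energy is the vibrational energy that every molecule retains in its lowest vibrational level. With that term included, the climb comes out as a barrier of 10.8 kcal/mol at ωB97M-V/def2-TZVP//B3LYP-D3(BJ)/def2-SVP in the gas phase, in electronic energy with zero-point energy, above the separated molecules. Enthalpy comes next, with a barrier of 10.2 kcal/mol at ωB97M-V/def2-TZVP//B3LYP-D3(BJ)/def2-SVP in the gas phase, in enthalpy, above the separated molecules. Passing to free energy, the harmonic treatment yields a barrier of 22.6 kcal/mol at ωB97M-V/def2-TZVP//B3LYP-D3(BJ)/def2-SVP in the gas phase, in free energy (harmonic, 1 atm), above the separated molecules. Treating the low modes after Grimme leaves a barrier of 22.9 kcal/mol at ωB97M-V/def2-TZVP//B3LYP-D3(BJ)/def2-SVP in the gas phase, in free energy (low modes after Grimme, 1 atm), above the separated molecules. With the standard state changed, the harmonic treatment yields a barrier of 20.7 kcal/mol at ωB97M-V/def2-TZVP//B3LYP-D3(BJ)/def2-SVP in the gas phase, in free energy (harmonic, 1 M), above the separated molecules. The same change of standard state, applied to the Grimme treatment, brings a barrier of 21.0 kcal/mol at ωB97M-V/def2-TZVP//B3LYP-D3(BJ)/def2-SVP in the gas phase, in free energy (low modes after Grimme, 1 M), above the separated molecules.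

The path ends on a -22.6 kcal/mol reaction energy at ωB97M-V/def2-TZVP//B3LYP-D3(BJ)/def2-SVP in the gas phase, in electronic energy, between the minima at the two ends of the path. The geometry calculation returns a -22.5 kcal/mol reaction energy at B3LYP-D3(BJ)/def2-SVP in the gas phase, in electronic energy, between the minima at the two ends of the path. The separated molecules yield a -29.8 kcal/mol reaction energy at ωB97M-V/def2-TZVP//B3LYP-D3(BJ)/def2-SVP in the gas phase, in electronic energy, between the separate, relaxed molecules of the two sides. The blind forecast of -17.0 kcal/mol for the reaction energy in electronic energy between the separate, relaxed molecules of the two sides at ωB97M-V/def2-TZVP//B3LYP-D3(BJ)/def2-SVP in the gas phase was 12.8 kcal/mol too high.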